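The bonds that have to be made and broken are named by the atom labels of the reaction as drawn: `C=CC[N+:9](=[CH2:8])[O-:6].CC/[CH:4]=[CH:7]/C=O>>C=CC[N:9]1[CH2:8][C@@H:4](CC)[C@H:7](C=O)[O:6]1`. The step drawn here, read from left to right, is a 1,3-dipolar cycloaddition of a nitrone to an alkene. Two bonds form, C8-C4 and O6-C7. C8-C4 forms between the methylene carbon of the nitrone and the alkene carbon that carries the ethyl group. O6-C7 forms between the nitrone oxygen and the alkene carbon that carries the formyl group. C8-N9 drops to a single bond, and C4-C7 drops to a single bond. The N9-O6 link is drawn single on both sides of the arrow, and no pair of atoms bonded on the left comes apart on the right.

In the nitrone, N9 is bonded to C8 through the double bond, to O6, and to an allyl group, a three-carbon chain that ends in a terminal double bond. N9 bears the formal positive charge and O6 the formal negative charge. C8 is a bare methylene end, with two hydrogens and no substituent. The double bond of the allyl group carries no label and is drawn unchanged in the product.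

The alkene is an unsaturated aldehyde with a chain of five carbons. C4 carries one hydrogen and an ethyl group. C7 carries one hydrogen and the formyl group, whose carbonyl stands directly next to this reacting atom. The ethyl and formyl groups are drawn trans across the C4-C7 double bond.

The product is neutral and has a five-membered ring of one nitrogen, one oxygen and three carbons, in the sequence N9, C8, C4, C7, O6, with O6 joined back to N9. N9 keeps the allyl group. C8 is a ring methylene between N9 and C4. C4 is a stereocentre bearing the ethyl group, and C7 is a stereocentre bearing the formyl group and bonded to O6.

At the saddle point the reacting atoms form a ring of five atoms, and the transition state is exo, with the carbonyl of the formyl group s-cis to the reacting C4-C7 double bond.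

A bond's progress is the share made of its change in Wiberg bond order from end to end of the path; the energies, electronic, in the gas phase, at B3LYP-D3(BJ)/def2-SVP, count from the complex of the two partners. 11.0 kcal/mol up to the saddle point, -17.6 kcal/mol from end to end of the path. The saddle point in numbers: C8-C4 1.98 Å (bond order 0.50) and O6-C7 2.36 Å (bond order 0.25). On the mean the two forming bonds have come 38% of their way at the saddle point; the 415 steps of its class computed alike show a median of 39%, eight of ten between 30% and 42%: this step lies inside that span. Halved at the median of their reaction energies, -20.9 kcal/mol, these steps show a median of 37% at the saddle points of the more downhill half and of 41% in the other half: in this class the bonds have come less far at the saddle points of the more downhill steps; this step is of the less downhill half. Its class beside two others computed alike, in the order of their median reaction energies; each gives that median and the median of how far the bonds have come at the saddle points: 410 steps of the kind a 1,3-dipolar cycloaddition of a nitrile sulfide to an alkene: -33.6 kcal/mol, 27%; this step's own class, 415 steps: -20.9 kcal/mol, 39%; 49 steps of the kind a loss of carbon monoxide from a pyrrole-2,3-dione to an imidoylketene: +39.7 kcal/mol, 75%. A next step of this step's class has 9 points to allow for around the class's median: eight of ten or more of its steps keep within that; less far the more downhill that next step is. At the more reliable ωB97M-V/def2-TZVP the median reaction energy for the 1,3-dipolar cycloaddition of a nitrile sulfide to an alkene would be about -44 kcal/mol in place of -33.6 kcal/mol. At ωB97M-V/def2-TZVP the median reaction energy for the loss of carbon monoxide from a pyrrole-2,3-dione to an imidoylketene would be about +31 kcal/mol in place of +39.7 kcal/mol.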